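A forecaster had the structures of this step in front of it, together with the bonds that change, the level and the medium. It had no energy, no distance and no bond order from the calculation. The reaction as drawn is `c1ccc([N-:9][N+:4]#[CH:6])cc1.Fc1ccc([C:1]#[CH:2])cc1>>Fc1ccc(-[c:1]2[n:9](-c3ccccc3)[n:4][cH:6][cH:2]2)cc1`. The step drawn here, read from left to right, is a 1,3-dipolar cycloaddition of a nitrile imine to an alkyne. Partner A is `[CH:6]#[N+:4][N-:9]c1ccccc1`, which bears N4, C6 and N9, and partner B is `[CH:2]#[C:1]c1ccc(F)cc1`, which bears C1 and C2.

Partner A is a chain of three atoms with a phenyl ring at one end. C6 carries a hydrogen and is joined to N4 by a triple bond as drawn. N4 bears a formal positive charge and is joined by a single bond to N9, which bears a formal negative charge and the phenyl ring. In partner B, C1 and C2 share a triple bond; C2 carries a hydrogen and C1 carries the para-fluorophenyl ring. In the product these five atoms lie in one five-membered ring, in the sequence N9, N4, C6, C2, C1, and the ring closes back on N9. N9 keeps its phenyl ring, and C1, its neighbour in the ring, keeps the fluorophenyl ring. Two bonds form, C6-C2 and N9-C1.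

The forecaster expected the fluorophenyl group on C1 to polarise the triple bond slightly and to leave C2 the more exposed and reactive end. C6 should therefore reach C2 first, while N9 should approach C1 later behind the cover of its phenyl group. The forecaster pictured a saddle point with C6-C2 the tighter contact and N9-C1 still long. The forecaster argued that the step turns two pi bonds into two sigma bonds and closes a new ring. It expected a strongly exothermic step. The saddle point should therefore lie early on the path, with both forming bonds still distant from their product lengths. For the height, the forecaster reasoned that a nitrile imine is a reactive dipole of high energy with a small frontier-orbital gap toward alkynes. The barrier above the complex of the partners should then be low.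

The calculation locates a saddle point with a single imaginary frequency of 402i cm-1. The path has a single stage. At the saddle point the reacting atoms form a ring of five atoms.

The new carbon-carbon bond comes next. The product end of the path has a C6-C2 distance of 1.41 Å at the product end of the path, and the saddle point has a C6-C2 distance of 2.24 Å at the transition state. The forecast of 2.25 Å for C6-C2 was 0.01 Å too long, which counts as a hit. For the nitrogen-carbon bond the path ends with an N9-C1 distance of 1.38 Å at the product end of the path, and the saddle point has an N9-C1 distance of 2.74 Å at the transition state. The forecast of 2.55 Å for N9-C1 was 0.19 Å too short.

The electronic description comes next. The bond orders are of Wiberg's kind, in the IAO basis and the charges are IAO charges, at B3LYP-D3(BJ)/def2-SVP. The saddle point shows a C6-C2 bond order of 0.27 at the transition state and an N9-C1 bond order of 0.11. The bonds already present in the partners show an N4-N9 bond order of 1.43, a C6-N4 bond order of 2.14 and a C2-C1 bond order of 2.58. The motion across the saddle point is shared out as well: C6-C2 makes up 90% of the stretching of the two forming bonds in the imaginary mode, and N9-C1 makes up 10% of the stretching of the two forming bonds in the imaginary mode. Along the path N9-C1 lags behind C6-C2. In terms of progress, C6-C2 stands at 20% of its change in bond order at the transition state, and N9-C1 stands at 9% of its change in bond order. On average the two forming bonds stand at 14% of their change in bond order, with a synchronicity of 0.62 at the transition state. The blind forecast that the transition state would be early holds: this is an early transition state.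

Charge on the two ends of the chain comes next. At the carbon end the path starts with -0.21 e on C6 at the reactant end of the path, and the saddle point has -0.12 e on C6 at the transition state. At the nitrogen end the path starts with -0.22 e on N9 at the reactant end of the path, and the saddle point has -0.20 e on N9 at the transition state. Between the partners, partner A has given up 0.04 e of charge at the transition state, and partner B has taken up 0.04 e of charge at the transition state.

The energy of the step remains. Barriers are counted from the complex of the two partners; unless something else is named they are given in electronic energy, in the gas phase, at ωB97M-V/def2-TZVP//B3LYP-D3(BJ)/def2-SVP. For the separate partners, the gap from the HOMO of partner A to the LUMO of partner B at B3LYP-D3(BJ)/def2-SVP, 4.8 eV, is smaller than the gap from the HOMO of partner B to the LUMO of partner A at B3LYP-D3(BJ)/def2-SVP, 5.1 eV. Bending the partners into their saddle-point shapes has a price: the electronic distortion energy of partner A at B3LYP-D3(BJ)/def2-SVP in the gas phase, 8.3 kcal/mol, is larger than that of partner B, 4.4 kcal/mol. Against that price stands an electronic interaction energy of -11.5 kcal/mol between the two distorted partners at the transition state at B3LYP-D3(BJ)/def2-SVP in the gas phase. The whole path carries a -103.0 kcal/mol reaction energy in electronic energy between the minima at the two ends of the path at ωB97M-V/def2-TZVP//B3LYP-D3(BJ)/def2-SVP in the gas phase.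

The last quantity is the height of the saddle point. The barrier in electronic energy above the complex of the two partners in the gas phase, always with the saddle point and the minima on both sides as optimised at B3LYP-D3(BJ)/def2-SVP, comes to 9.4 kcal/mol at B3LYP-D3(BJ)/def2-SVP, 10.2 kcal/mol at B3LYP-D3(BJ)/def2-TZVP, 13.6 kcal/mol at M06-2X/def2-TZVP, 8.7 kcal/mol at PBE0-D3(BJ)/def2-SVP and 13.1 kcal/mol at ωB97M-V/def2-TZVP. The blind forecast of 11.0 kcal/mol for the barrier in electronic energy above the complex of the two partners at ωB97M-V/def2-TZVP//B3LYP-D3(BJ)/def2-SVP in the gas phase was 2.1 kcal/mol too low.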